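`N#C[c:8]1[cH:6][cH:9]o[cH:3]1.C1CC1[CH:5]=[O:2]>>N#C[C:8]1=[CH:6][C@@H:9]2O[C@H:3]1[O:2][C@@H:5]2C1CC1`

`CO[c:8]1[cH:6][cH:9]o[cH:3]1.C1CC1[CH:5]=[O:2]>>CO[C:8]1=[CH:6][C@H:9]2O[C@@H:3]1[O:2][C@H:5]2C1CC1`

As drawn, from left to right, either reaction is a hetero-Diels-Alder reaction of a diene with a heterodienophile.

In the cyano member and the methoxy member alike, the heterodienophile is cyclopropanecarbaldehyde, whose carbonyl carbon C5 bears a cyclopropyl ring and is double-bonded to O2. The diene in each is a furan, a five-membered ring of one oxygen atom and the four carbons C3, C8, C6 and C9, with C3 and C9 bonded to the ring oxygen. C3 and C9 are the two ends of the diene. Two bonds form in both reactions: C9-C5 and C3-O2. No bond breaks as drawn. C5-O2 drops to a single bond, C9-C6 and C8-C3 each drop to a single bond, and C6-C8 rises to a double bond. The one group that is changed stands on C8: a cyano group in the cyano member, a methoxy group in the methoxy member. C8 neither gains nor loses a bond to another atom, and it is bonded directly to C3, which gains the bond to O2. The products are bicyclic: a new six-membered ring of C3, C8, C6, C9, C5 and O2 is bridged between C3 and C9 by the former furan oxygen. C5 keeps the cyclopropyl ring, C8 keeps the varied group, and C3 now carries two oxygen atoms.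

The two barriers have one kind of zero: the separated molecules; each structure is the one optimised at B3LYP-D3(BJ)/def2-SVP, whatever the level of its energy; gaps of 1.0 kcal/mol or less are left uncalled; the numbers compared are electronic energies in the gas phase. The barriers at B3LYP-D3(BJ)/def2-SVP are 28.2 kcal/mol for the cyano member and 26.7 kcal/mol for the methoxy member; the methoxy member's is the lower by 1.5 kcal/mol. For the cyano member the barrier at ωB97M-V/def2-TZVP is 29.0 kcal/mol, for the methoxy member it is 27.8 kcal/mol; the gap is 1.2 kcal/mol, and the lower barrier is the methoxy member's. Going from B3LYP-D3(BJ)/def2-SVP to ωB97M-V/def2-TZVP, the barrier of the cyano member moves by +0.8 kcal/mol, that of the methoxy member by +1.1 kcal/mol; the gap between the two, counted as the methoxy member's barrier less the cyano member's, changes from -1.5 kcal/mol to -1.2 kcal/mol, by 0.3 kcal/mol. Among 509 counted pairs that 516 reactions of the class form, by size, the median move is 5.1 kcal/mol for a barrier and 0.5 kcal/mol for a gap, and eight gaps of ten move by 0.9 kcal/mol or less; where the gap is called at B3LYP-D3(BJ)/def2-SVP, in 357 pairs, the order holds at ωB97M-V/def2-TZVP in 331, turns in 1 and is too close to call in 25; the count holds this pair too. With a further pair of the class in view, what the gap is at B3LYP-D3(BJ)/def2-SVP serves as the estimate at ωB97M-V/def2-TZVP, and 0.9 kcal/mol is what eight of ten keep within; the barriers themselves move at least twice as far: 5.1 kcal/mol in the median against 0.5 kcal/mol; these numbers are on the change of level alone, not on how true either level is. This pair's own move of the gap, 0.3 kcal/mol, lies within the 0.9 kcal/mol of eight in ten; the order of the two holds, with the methoxy member the lower at B3LYP-D3(BJ)/def2-SVP as at ωB97M-V/def2-TZVP.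

How often such an estimate holds was counted on some computed cases of the class; for further cases it may hold less often.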